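In the step `N[CH:2]([CH:4]=O)[CH2:6][CH2:8]O>>N[CH:2]=[CH2:6].O=[CH:4][CH2:8]O`, the bond to be made is C8-C4, and the bonds to be broken are C2-C4 and C8-C6. The steps of its class are taken from two public data sets and computed anew: those in which the same pattern of bonds between the same elements forms, breaks and changes in order. The reactant, `N[CH:2]([CH:4]=O)[CH2:6][CH2:8]O`, is an open-chain aldehyde with a backbone of four carbon atoms, joined in the sequence C4, C2, C6, C8. C4 is the aldehyde carbon: it bears the doubly bonded oxygen and one hydrogen. C2, its neighbour, bears the amino group and one hydrogen. C6 is a methylene group joined to C2 and to C8. C8, at the other end of the chain, is a methylene group that bears the hydroxyl group. All four backbone carbons are reacting atoms, whereas the amino group, the hydroxyl group and the aldehyde oxygen keep their bonds as drawn, and no hydrogen changes its partner. One molecule enters the step and two leave it, since the chain is cut at two places and one new link joins its ends. At the saddle point, the reacting atoms C2, C4, C8 and C6 form a ring of four atoms. C2-C4 breaks and C8-C6 breaks in the same step in which C8-C4 forms, and C2-C6 rises to a double bond. The products are `[CH2:6]=[CH:2]N`, an aminoethene with the amino group on C2 and a bare methylene end at C6, and `O=[CH:4][CH2:8]O`, hydroxyacetaldehyde, in which the aldehyde carbon C4 now bears C8 with its hydroxyl group. Counted from the minimum at the reactant end of the path: electronic energies, gas phase, geometries from B3LYP-D3(BJ)/def2-SVP throughout. The barrier of this step: 86.2 kcal/mol at B3LYP/def2-SVP; 86.3 kcal/mol at B3LYP-D3(BJ)/def2-SVP; the move, +0.1 kcal/mol. Over 413 steps of the class, computed alike, that change has a median of -0.5 kcal/mol; its middle eight tenths run from -1.3 kcal/mol to +0.1 kcal/mol: this step lies at the upper edge of that span. Between B3LYP/def2-SVP and B3LYP-D3(BJ)/def2-SVP the class's median move is small, -0.5 kcal/mol: on a next step of this class computed alike it is the allowance that counts: 0.8 kcal/mol around the barrier at B3LYP/def2-SVP with the median added, as in eight of ten or more of these steps. For this step too the sum came within the allowance: 85.7 kcal/mol, 0.6 kcal/mol from its barrier at B3LYP-D3(BJ)/def2-SVP; without the median added the miss is 0.1 kcal/mol; this step is one of the 413 steps counted.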